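On seeing `C[NH:7][C:6]#N` and `C[C:8](C)=[CH:1]N`, the forecaster thought of an addition of the N7-C6 bond of the first molecule across the carbon-carbon double bond of the second. The drawn structures allow this much to be read directly. N7 carries a methyl group and a hydrogen and is bonded to C6, the carbon of the cyano group. C8 carries two methyl groups and is doubly bonded to C1, which carries an amino group and a hydrogen. In the product `C[C:8](C)([C:6]#N)[CH:1](N)[NH:7]C` the cyano group stands on C8 and the methylamino nitrogen on C1. Between the two sides C6-C8 forms, N7-C1 forms and N7-C6 breaks, while C8-C1 drops to a single bond. The four reacting atoms make up a ring of four at the transition state.

The forecaster reasoned that a four-membered arrangement of this kind should be costly. It reasoned further that the amino group on C1 would make C8 the nucleophilic carbon, and that C6 would be the electrophilic partner for it. In the forecaster's view C1 would take on iminium character, and the amino group should stabilise that developing positive charge and so bring the barrier down against that of a plain alkene. Against this the forecaster argued that the cyano carbon would have to bend out of linearity, that N7-C6 should be a strong bond through its conjugation with the cyano group, and that the gas phase would penalise separated charge. These considerations were what the forecaster weighed to arrive at the expected barrier.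

On geometry, the forecaster pictured the cyano group in transfer between N7 and C8, so that N7-C6 should be strongly stretched at the saddle point. The forecaster expected N7-C1 to be the longer contact, kept together by attraction between an amide-like nitrogen and an iminium-like carbon. With one bond thought to be heavily cleaved and another thought to be incompletely made, the forecaster judged that the transition state would be central.

The energies are electronic energies at B3LYP-D3/TZVP in the gas phase, each side as the set optimised it, each molecule on its own: the energies and the saddle point come from the RGD1 data set, which assigned the saddle point to this reaction with a trained classifier and reports no path followed from it at a DFT level. Ours are the bond orders (Wiberg, IAO basis) and the IAO charges, at B3LYP-D3(BJ)/def2-SVP on the set's geometries.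

The geometry of the four-membered ring comes first. For the breaking bond, the optimised saddle point has N7-C6 measuring 1.54 Å at the transition state. On this distance, the forecast of 2.00 Å for N7-C6 is 0.46 Å longer than the calculated value. The contact between the nitrogen and the amino-bearing carbon appears as N7-C1 measuring 2.12 Å. The forecast of 2.30 Å for N7-C1 is 0.18 Å longer than the calculated value. The third changing bond of the ring is found with C6-C8 measuring 1.61 Å.

The bond orders say how far each of the three has come. In the computed shares, C6-C8 has made 76% of its change in bond order, and N7-C1 has made 37% of its change in bond order. For the bond to be given up, N7-C6 has made 35% of its change in bond order. The former double bond is described by a bond order of 1.05 for C8-C1. Over the whole set, on average the three forming and breaking bonds stand at 49% of their change in bond order. As to the place of the saddle point between the two sides, the blind forecast that the transition state would be central holds: the saddle point is central.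

The energies remain. The calculation assigns the addition a -20.0 kcal/mol reaction energy. The back reaction faces a reverse barrier of 60.7 kcal/mol above the product. In the forward direction the saddle point corresponds to a barrier of 40.8 kcal/mol above the separate reactants. Concerning this height, the blind forecast of 55.0 kcal/mol for the barrier lies 14.2 kcal/mol over the calculated value.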